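What changes in this step, bond by bond, and how high is its barrier?

Start with the groups you can read straight off the drawing: `COC(=O)C[C-:6]([CH:5]=[CH2:9])[N+:2](C)=[CH2:1]>>COC(=O)C[C:6]1=[CH:5][CH2:9][CH2:1][N:2]1C`. The step drawn here, read from left to right, is a 1,5-electrocyclisation of a C-vinyl azomethine ylide.

On the left, C6 carries a formal negative charge and three neighbours: N2, the vinyl carbon C5, and a methylene that leads on to the ester group. The ester group stands one carbon away from C6, outside the chain of reacting atoms. N2 carries the formal positive charge, a methyl group and a double bond to C1, a methylene end with two hydrogens. C5 bears one hydrogen and a double bond to C9, the other methylene end. Read along the skeleton and you meet five atoms in a row: C1, N2, C6, C5, C9. C1 and C9 are the two ends of that row, and in the reactant they share no bond.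

Now set the two sides next to each other. One bond forms and none breaks. C1-C9 forms, joining the two ends. C6-C5 rises to a double bond. C5-C9 drops to a single bond. N2-C1 drops to a single bond.

What is new in the product is a five-membered ring, closed by that new bond, with a carbon-carbon double bond inside it. N2 is now neutral and keeps its methyl group. C6 is neutral as well and keeps its side chain with the ester group. C9 and C1 are now ring methylenes.

Barriers from the reactant at its lowest located minimum, in electronic energy, in the gas phase, on geometries optimised at B3LYP-D3(BJ)/def2-SVP. The barrier of this step: 11.3 kcal/mol at B3LYP/def2-SVP; 11.4 kcal/mol at B3LYP-D3(BJ)/def2-SVP; the move, +0.1 kcal/mol. Over 93 steps of the class, computed alike, that change has a median of -0.5 kcal/mol; its middle eight tenths run from -1.0 kcal/mol to +0.1 kcal/mol: this step lies at the upper edge of that span. Between B3LYP/def2-SVP and B3LYP-D3(BJ)/def2-SVP the class's median move is small, -0.5 kcal/mol: on a next step of this class computed alike it is the allowance that counts: 0.6 kcal/mol around the barrier at B3LYP/def2-SVP with the median added, as in eight of ten or more of these steps. This step's own sum, 10.8 kcal/mol, misses its barrier at B3LYP-D3(BJ)/def2-SVP by 0.6 kcal/mol: within the allowance; without the median added the miss is 0.1 kcal/mol; this step is itself among the 93 steps counted.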